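Notes on one step, so I can reread it later: `O=[C:9](O)[NH2:1].[H]/N=[CH:4]/[CH:7](C)C>>C[CH:7](C)[C:9](=O)O.[H]/N=[CH:4]/[NH2:1]`. The forecaster thought of a four-centre group exchange on seeing these structures.

To keep the names straight: partner A is `[H]/N=[CH:4]/[CH:7](C)C`, which bears C4 and C7, and partner B is `[NH2:1][C:9](=O)O`, which bears N1 and C9. Reading the drawn sides, two bonds break, C7-C4 and C9-N1, and two form, C7-C9 and C4-N1. C7 keeps its two methyl groups, C9 keeps both of its oxygens, and C4 keeps the nitrogen it is double-bonded to. So the isopropyl group moves from C4 to C9, and the amino group moves from C9 to C4.

The forecaster pictured C4, N1, C9 and C7 in one ring. The forecaster reasoned that a cyclic exchange of saturated sigma bonds between two closed-shell molecules would be hard. It argued, mistakenly, that there would be no open site and no low-lying empty orbital to accept the migrating groups, when in fact the C=N at C4 and the C=O at C9 each offer an empty pi* orbital. The forecaster judged that the four-membered ring would force poor overlap. C7 was expected to hold partial bonds to both C4 and C9 at once. The forecaster thought that conjugation would hold the amino group on C9, and that this conjugation would have to be given up as C9-N1 stretched. C4 would have to become partly tetrahedral to accept N1. The polar groups should help only slightly. A secondary alkyl carbon should be a poor migrating group in either direction. The forecaster expected a transition state near the middle, with the forming C7-C9 still long and the breaking C9-N1 stretched but far from gone. The forecaster concluded that the step would be very costly.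

Now the calculation, beginning with the ring itself. The optimised saddle point carries a single imaginary frequency of 369i cm-1, and the path has a single stage.

What do the ring bonds look like there? For the forming carbon-carbon bond the structure shows C7-C9 at 2.34 Å at the transition state, against C7-C9 at 1.51 Å at the product end of the path. The blind forecast of 2.15 Å for C7-C9 at the transition state is 0.19 Å shorter than the calculated value. The breaking carbon-nitrogen bond goes from C9-N1 at 1.35 Å at the reactant end of the path to C9-N1 at 1.49 Å at the transition state. The forecast of 1.95 Å for C9-N1 is 0.46 Å longer than the calculated value. The breaking carbon-carbon bond goes from C7-C4 at 1.51 Å at the reactant end of the path to C7-C4 at 2.21 Å at the transition state. The forming carbon-nitrogen bond stands at C4-N1 at 1.49 Å, against C4-N1 at 1.36 Å at the product end of the path.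

How far has each bond come? The charges are IAO charges and the bond orders are of Wiberg's kind, in the IAO basis, at B3LYP-D3(BJ)/def2-SVP. The bond order of C4-N1 at the transition state, 0.86, is larger than that of C7-C9, 0.23, and the bond order of C7-C4 at the transition state, 0.35, is smaller than that of C9-N1, 0.83. Taking the forming pair, C7-C9 has made 23% of its change in bond order at the transition state, and C4-N1 has made 69% of its change in bond order. For the breaking pair, C7-C4 has made 66% of its change in bond order, and C9-N1 has made 32% of its change in bond order. The four forming and breaking bonds have made 48% of their change in bond order on average. The blind forecast that the transition state would be central holds: this is a central transition state.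

As for the sequence, along the path C7-C9 lags behind C4-N1, and along the path C9-N1 lags behind C7-C4. The motion at the saddle point is worth a line too: of the stretching of the four forming and breaking bonds in the imaginary mode, C7-C4 makes up 56%, and of the stretching of the four forming and breaking bonds in the imaginary mode, C7-C9 makes up 41%.

Where does the charge go? Between the two molecules, partner A has taken up 0.34 e of charge at the transition state, and partner B has given up 0.34 e of charge at the transition state. On the frontier orbitals, the gap from the HOMO of partner B to the LUMO of partner A at B3LYP-D3(BJ)/def2-SVP, 7.4 eV, is smaller than the gap from the HOMO of partner A to the LUMO of partner B at B3LYP-D3(BJ)/def2-SVP, 8.3 eV.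

Now the energy. Unless something else is named, an energy here is an electronic energy at M06-2X/def2-TZVP on geometries from B3LYP-D3(BJ)/def2-SVP in the gas phase, and a barrier is counted from the separated molecules. What does it cost to bring the two molecules into this geometry? The electronic distortion energy of partner B at B3LYP-D3(BJ)/def2-SVP in the gas phase, 20.7 kcal/mol, is smaller than that of partner A, 94.6 kcal/mol. Against that stands an electronic interaction energy of -33.2 kcal/mol between the two distorted partners at the transition state at B3LYP-D3(BJ)/def2-SVP in the gas phase. The 94.6 kcal/mol of electronic energy to distort partner A, the 20.7 kcal/mol of electronic energy to distort partner B and the electronic interaction energy of -33.2 kcal/mol between them add up to the barrier of 82.1 kcal/mol in electronic energy above the separated molecules at B3LYP-D3(BJ)/def2-SVP in the gas phase.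

The balance of the whole step is a 2.3 kcal/mol reaction energy in electronic energy between the separate, relaxed molecules of the two sides at M06-2X/def2-TZVP//B3LYP-D3(BJ)/def2-SVP in the gas phase. For the climb itself the calculation lands on a barrier of 88.3 kcal/mol in electronic energy above the separated molecules at M06-2X/def2-TZVP//B3LYP-D3(BJ)/def2-SVP in the gas phase. The blind forecast of 78.0 kcal/mol for the barrier in electronic energy above the separated molecules at M06-2X/def2-TZVP//B3LYP-D3(BJ)/def2-SVP in the gas phase lies 10.3 kcal/mol under the calculated value.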